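Which bonds have to be made and broken in `O[CH:7]=[CH2:4].C[CH2:3][CH2:9]N>>C/[CH:3]=[CH:9]/N.O[CH2:7][CH3:4]`? C7-H9 and C4-H3 form; H9-C9 and H3-C3 break. By its class are meant the steps of two public data sets, computed anew, that share its pattern of bonds formed, broken and changed in order between the same elements.

What are the two molecules? `[CH2:4]=[CH:7]O` is ethenol, an enol of two carbons: C7 carries a hydroxyl group and one hydrogen, and C4 is a methylene end, joined to C7 by the double bond. `C[CH2:3][CH2:9]N` is propylamine, a saturated chain of three carbons. C9 carries the amino group, and H9 is one of its two hydrogens. C3 is the middle carbon of the chain: it is bonded to C9, it carries the methyl group, and H3 is one of its two hydrogens. Neither molecule bears a charge, and neither holds a ring.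

Where do the two hydrogens go? H9 passes from C9 to C7, the carbon with the hydroxyl group. H3 passes from C3 to C4, the methylene end. The amine gives up two hydrogens from adjacent carbons, and the enol takes up both across its double bond. No carbon, oxygen or nitrogen atom passes from one molecule to the other.

What happens between the carbons? C9-C3 rises to a double bond, and C7-C4 drops to a single bond. The hydroxyl group stays on C7 and the amino group stays on C9.

What do the reacting atoms form at the saddle point? They form a ring of six atoms, running C7, H9, C9, C3, H3, C4.

What comes out? One product is `C/C=C/N`, an enamine, with the methyl group and the amino group drawn trans across the new double bond. The other is `[CH3:4][CH2:7]O`, ethanol, in which C4 now bears three hydrogens.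

Gas phase, electronic energies, barriers from the separated molecules; the geometries come from B3LYP-D3(BJ)/def2-SVP. 54.3 kcal/mol at M06-2X/def2-TZVP, 55.1 kcal/mol at ωB97M-V/def2-TZVP: this step's barrier moves by +0.8 kcal/mol between the two. Over 71 steps of the class, computed alike, that change has a median of +0.4 kcal/mol; its middle eight tenths run from -0.2 kcal/mol to +1.1 kcal/mol: this step lies inside that span. The class's median move, +0.4 kcal/mol, is small: what counts on a next step of this class computed alike is the allowance: the barrier at M06-2X/def2-TZVP with the median added came within 0.7 kcal/mol of the barrier at ωB97M-V/def2-TZVP in eight of ten or more of these steps. For this step too the sum came within the allowance: 54.7 kcal/mol, 0.4 kcal/mol from its barrier at ωB97M-V/def2-TZVP; taken as it is, the barrier at M06-2X/def2-TZVP misses that at ωB97M-V/def2-TZVP by 0.8 kcal/mol; this step is itself among the 71 steps counted.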